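The question is how high the barrier of the step `COC(=O)[N:3]=[N+:6]=[N-:9].C[C:8]#[C:1]C1CCCC1>>COC(=O)[n:3]1[n:6][n:9][c:1](C2CCCC2)[c:8]1C` stands at each of three levels of theory, and what each change of level does to that barrier.

Two bonds have to be made. N3-C8 joins the azide nitrogen that carries the ester group to the alkyne carbon that carries the methyl group, and N9-C1 joins the terminal azide nitrogen to the alkyne carbon that carries the cyclopentyl ring. No drawn bond has to break: N3-N6, N6-N9 and C8-C1 stay in place as ring bonds of the product. The two new bonds close a ring of five atoms, N3, N6, N9, C1 and C8, with the ester group on N3, the methyl group on C8 and the cyclopentyl ring on C1. The step drawn here, read from left to right, is a 1,3-dipolar cycloaddition of an azide to an alkyne.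

The saddle point and the minima on both sides were optimised at B3LYP-D3(BJ)/def2-SVP, and at the saddle point the reacting atoms form a ring of five atoms. The two other levels, M06-2X/6-31G(d) and M06-2X/def2-TZVP, enter as single points on those structures. Two things are open. What does going from the geometry's own level to each of the others do to the barrier? And how high is the barrier at each level?

Throughout, energies are given in electronic energy at B3LYP-D3(BJ)/def2-SVP in the gas phase and a barrier is counted from the separated molecules, unless something else is named. Take the shifts one basis set after the other. Going from B3LYP-D3(BJ)/def2-SVP to M06-2X/6-31G(d)//B3LYP-D3(BJ)/def2-SVP, in electronic energy in the gas phase, raises the barrier, counted from the separated molecules, by 4.8 kcal/mol. For the second single point, going from B3LYP-D3(BJ)/def2-SVP to M06-2X/def2-TZVP//B3LYP-D3(BJ)/def2-SVP, in electronic energy in the gas phase, raises the barrier, counted from the separated molecules, by 9.9 kcal/mol.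

Now the barriers themselves, in the same order of levels. The step starts with a 13.9 kcal/mol barrier in electronic energy above the separated molecules at B3LYP-D3(BJ)/def2-SVP in the gas phase. The first single point yields an 18.7 kcal/mol barrier in electronic energy above the separated molecules at M06-2X/6-31G(d)//B3LYP-D3(BJ)/def2-SVP in the gas phase. The second single point yields a 23.8 kcal/mol barrier in electronic energy above the separated molecules at M06-2X/def2-TZVP//B3LYP-D3(BJ)/def2-SVP in the gas phase.

One further question concerns the two ends of the path: what separates the relaxed molecules on the left from the relaxed product on the right? The geometry's own level assigns the step a reaction energy of -67.5 kcal/mol in electronic energy between the separate, relaxed molecules of the two sides at B3LYP-D3(BJ)/def2-SVP in the gas phase. The first single point yields a reaction energy of -71.9 kcal/mol in electronic energy between the separate, relaxed molecules of the two sides at M06-2X/6-31G(d)//B3LYP-D3(BJ)/def2-SVP in the gas phase. The second single point yields a reaction energy of -62.6 kcal/mol in electronic energy between the separate, relaxed molecules of the two sides at M06-2X/def2-TZVP//B3LYP-D3(BJ)/def2-SVP in the gas phase.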